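`C/[N+:9]([O-:3])=[CH:7]/c1cccc(Cl)c1.c1coc([C:8]#[CH:4])c1`

Question: trace the joining of the two molecules along the reaction path, and state how high the barrier stands and where the transition state lies.

Answer: the ring of five atoms in which the bonds change runs through C7, N9, O3, C4 and C8. The reaction as drawn is `C/[N+:9]([O-:3])=[CH:7]/c1cccc(Cl)c1.c1coc([C:8]#[CH:4])c1>>C[N:9]1[O:3][CH:4]=[C:8](c2ccco2)[C@@H:7]1c1cccc(Cl)c1`. As drawn, from left to right, this step is a 1,3-dipolar cycloaddition of a nitrone to an alkyne.

The left-hand partner is `C/[N+:9]([O-:3])=[CH:7]/c1cccc(Cl)c1`. Its N9 bears a methyl group and a formal positive charge, O3 is bonded to N9 and bears a formal negative charge, and C7 is double-bonded to N9 and carries one hydrogen and a benzene ring with a chlorine substituent. The right-hand partner is `c1coc([C:8]#[CH:4])c1`. Its C8 and C4 are joined by a triple bond; C8 carries a furan ring and C4 carries one hydrogen. The product is `C[N:9]1[O:3][CH:4]=[C:8](c2ccco2)[C@@H:7]1c1cccc(Cl)c1`.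

Reading the two sides against each other, two bonds form. C7-C8 links the carbon bearing the benzene ring to the carbon bearing the furan ring, and O3-C4 links the oxygen to the alkyne carbon bearing the hydrogen. C7-N9 drops to a single bond, and C8-C4 is drawn as a double bond in the product. The new ring contains N9, O3, C4, C8 and C7, and the product carries no formal charges.

For the energies, energies are given in electronic energy at B3LYP-D3(BJ)/def2-SVP in the gas phase and a barrier is counted from the complex of the two partners, unless something else is named. Likewise, the bond orders are of Wiberg's kind, in the IAO basis.

The atoms to watch along the path are the pairs C7 with C8 and O3 with C4. In the calculation, the point at 4% of the stretch of the path in which the bonds change has an electronic energy at B3LYP-D3(BJ)/def2-SVP in the gas phase of 9.3 kcal/mol above the complex of the two partners, with 2.70 Å for C7-C8 (bond order 0.05), 2.41 Å for O3-C4 (0.08).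

How high is the barrier on this path? The climb comes out as an 18.0 kcal/mol barrier at B3LYP-D3(BJ)/def2-SVP in the gas phase, in electronic energy, above the complex of the two partners, beside a 20.2 kcal/mol barrier at ωB97M-V/def2-TZVP//B3LYP-D3(BJ)/def2-SVP in the gas phase, in electronic energy, above the complex of the two partners.

Where does the transition state lie? The transition state comes at 44% of the stretch of the path in which the bonds change.

How far have the two forming bonds come there in bond order? At the transition state the two forming bonds stand, on average, at 33% of their change in bond order; under 40% counts as early and over 60% as late, so it is early; the per cent of the stretch measures something else, the place on the way.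

Along the path the bonds change in one stage.

Turn again to C7-C8 and O3-C4. The calculation has it that the point at 99% of the stretch of the path in which the bonds change has an electronic energy at B3LYP-D3(BJ)/def2-SVP in the gas phase of 24.3 kcal/mol below the complex of the two partners, with 1.62 Å for C7-C8 (bond order 0.91), 1.41 Å for O3-C4 (1.03). At 99% of that stretch the path is not yet at its end: the energy there lies 11.4 kcal/mol above the minimum at the product end of the path. The step comes out with a -35.7 kcal/mol reaction energy at B3LYP-D3(BJ)/def2-SVP in the gas phase, in electronic energy, between the minima at the two ends of the path.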